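In `C[CH2:8][C@@H:7](C#N)[O:3][CH:1]=[O:5]>>C/[CH:8]=[CH:7]/C#N.[O:3]=[CH:1][OH:5]`, the bonds to be made and broken are these: H8-O5 forms, while H8-C8 and C7-O3 break. H8 is bonded to C8, the carbon next to C7, and C7 bears the cyano group and the ester oxygen O3. The carbonyl oxygen O5 is the atom that receives H8. In the drawn products, C8-C7 rises to a double bond, O3-C1 rises to a double bond and C1-O5 drops to a single bond. At the transition state the reacting atoms form a ring of six atoms.

The step drawn here, read from left to right, is an ester pyrolysis (syn elimination of an acid from a carboxylic or carbonic ester).

One saddle point connects these structures, so what number deserves the name of its barrier? How high is it, and how far does the quoted value move with the kind of energy, with the level of theory and with the solvent?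

Here the level is ωB97M-V/def2-TZVP//B3LYP-D3(BJ)/def2-SVP in the gas phase, energies are told in electronic energy and a barrier is measured from the reactant at its lowest located minimum, save where something else is named. For this starting point the calculation gives a 54.4 kcal/mol barrier at ωB97M-V/def2-TZVP//B3LYP-D3(BJ)/def2-SVP in the gas phase, in electronic energy, above the reactant at its lowest located minimum.

Zero-point energy is the next term to enter, and the saddle point then carries a 49.7 kcal/mol barrier at ωB97M-V/def2-TZVP//B3LYP-D3(BJ)/def2-SVP in the gas phase, in electronic energy with zero-point energy, above the reactant at its lowest located minimum. Enthalpy comes with a 49.7 kcal/mol barrier at ωB97M-V/def2-TZVP//B3LYP-D3(BJ)/def2-SVP in the gas phase, in enthalpy, above the reactant at its lowest located minimum. The quantity of activation that comes next is the reversible work of carrying the reactant to the saddle point at fixed temperature and pressure. The harmonic treatment brings a 49.8 kcal/mol barrier at ωB97M-V/def2-TZVP//B3LYP-D3(BJ)/def2-SVP in the gas phase, in free energy (harmonic, 1 atm), above the reactant at its lowest located minimum. The other standard state brings a 49.8 kcal/mol barrier at ωB97M-V/def2-TZVP//B3LYP-D3(BJ)/def2-SVP in the gas phase, in free energy (harmonic, 1 M), above the reactant at its lowest located minimum. A separate treatment of the low modes brings a 49.6 kcal/mol barrier at ωB97M-V/def2-TZVP//B3LYP-D3(BJ)/def2-SVP in the gas phase, in free energy (low modes after Grimme, 1 atm), above the reactant at its lowest located minimum. Its counterpart at the other standard state is a 49.6 kcal/mol barrier at ωB97M-V/def2-TZVP//B3LYP-D3(BJ)/def2-SVP in the gas phase, in free energy (low modes after Grimme, 1 M), above the reactant at its lowest located minimum.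

The structures can now stay as they are while the method changes. Keeping the structures of the saddle point and of the minima on both sides as B3LYP-D3(BJ)/def2-SVP gave them, the barrier in electronic energy above the reactant at its lowest located minimum in the gas phase is 48.2 kcal/mol at B3LYP-D3(BJ)/def2-SVP, 47.6 kcal/mol at B3LYP-D3(BJ)/def2-TZVP, 53.7 kcal/mol at ωB97X-D/def2-TZVP and 54.4 kcal/mol at ωB97M-V/def2-TZVP. Two shifts can be read against the geometry's own level. With B3LYP-D3(BJ)/def2-SVP as the reference, B3LYP-D3(BJ)/def2-TZVP//B3LYP-D3(BJ)/def2-SVP moves the barrier, counted from the reactant at its lowest located minimum, by no more than 0.6 kcal/mol, in electronic energy in the gas phase: the two values count as about the same. In the same comparison, with B3LYP-D3(BJ)/def2-SVP as the reference, ωB97X-D/def2-TZVP//B3LYP-D3(BJ)/def2-SVP gives a barrier, counted from the reactant at its lowest located minimum, that is 5.5 kcal/mol higher, in electronic energy in the gas phase.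

Solvent comes last, treated by two continuum models for each of two solvents. At B3LYP-D3(BJ)/def2-SVP, in electronic energy, a conductor-like polarizable continuum model of acetonitrile in place of the gas phase moves the barrier, counted from the reactant at its lowest located minimum, by 0.2 kcal/mol: the two values count as about the same. At B3LYP-D3(BJ)/def2-SVP, in electronic energy, the SMD (solvation model based on density) continuum model of acetonitrile in place of the gas phase moves the barrier, counted from the reactant at its lowest located minimum, by 0.2 kcal/mol: the two values count as about the same. At B3LYP-D3(BJ)/def2-SVP, in electronic energy, a conductor-like polarizable continuum model of toluene in place of the gas phase moves the barrier, counted from the reactant at its lowest located minimum, by 0.1 kcal/mol: the two values count as about the same. At B3LYP-D3(BJ)/def2-SVP, in electronic energy, the SMD (solvation model based on density) continuum model of toluene in place of the gas phase moves the barrier, counted from the reactant at its lowest located minimum, by 0.1 kcal/mol: the two values count as about the same.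

Where does the step lead? It leads to `C/C=C/C#N` and `O=CO`. The path ends with a 3.5 kcal/mol reaction energy at B3LYP-D3(BJ)/def2-SVP in the gas phase, in electronic energy, between the minima at the two ends of the path. It also carries a 4.6 kcal/mol reaction energy at ωB97M-V/def2-TZVP//B3LYP-D3(BJ)/def2-SVP in the gas phase, in electronic energy, between the minima at the two ends of the path.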